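In `CO/[CH:8]=[CH:5]/[CH:6]=[CH:1]/COC/[CH:9]=[CH:2]/OC>>CO[C@H:8]1[CH:5]=[CH:6][C@H:1]2COC[C@H:9]2[C@@H:2]1OC`, a methoxy group sits on C8, the outer end of the four-carbon unit C8, C5, C6, C1. C8 and C5 share one double bond, C6 and C1 share the other, and a single bond joins C5 to C6, so the two double bonds form a conjugated diene. C5 and C6 carry hydrogen and no substituent. The other end of the diene, C1, carries a methylene group, and that methylene is joined through an ether oxygen to a second methylene group, which stands on C9. C9 shares a double bond with C2, and C2 bears the second methoxy group. A chain of three atoms therefore links C1 to C9, and each methoxy group stands on an outer carbon of its own unsaturated part.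

What can these six carbons do? The two ends of the diene, C8 and C1, can each bond to one carbon of the remaining double bond. In the product `CO[C@H:2]1[C@@H:9]2COC[C@@H:1]2[CH:6]=[CH:5][C@@H:8]1OC`, C8-C2 forms and C1-C9 forms, and no bond breaks. The new six-membered ring runs through C8, C5, C6, C1, C9 and C2. The new bond C1-C9 also closes a five-membered ring, made up of C1, the two methylene carbons, the oxygen and C9, so the open chain becomes a fused bicycle. The two methoxy groups now stand on neighbouring ring carbons, C8 and C2. C8, C1, C9 and C2 each become a stereocentre, and the one double bond of the product lies between C5 and C6. The computed transition state for this step has the cis shape.

Energies are electronic, at B3LYP-D3(BJ)/def2-SVP; the barrier is counted from the minimum at the reactant end of the path; each number in a solvent rests on single points at the gas-phase geometries and is set against the gas phase; 0.5 kcal/mol or less counts as about the same. The calculation gives this double ring closure a barrier of 23.4 kcal/mol in the gas phase. The conductor-like model raises the barrier by 0.7 kcal/mol in acetonitrile and raises it by 0.4 kcal/mol in toluene: the second counts as about the same as in the gas phase. SMD raises the barrier by 0.7 kcal/mol in acetonitrile and raises it by 0.3 kcal/mol in toluene: the second counts as about the same as in the gas phase. For each solvent the two continuum models, the conductor-like one and SMD, give barriers within 0.5 kcal/mol of each other. By charge is meant the IAO charge. The labelled atoms are the diene carbons C8, C5, C6 and C1 and the alkene carbons C9 and C2; at them C8-C2 and C1-C9 form, C5-C6 rises to a double bond, and C8-C5, C6-C1 and C2-C9 each drop to a single bond. Signs aside, the labelled atoms bear about as much charge at the transition state as at the reactant end of the path. Take 100 steps computed alike whose labelled atoms bear about as much charge, signs aside, at the transition state: acetonitrile in the conductor-like model lowers the barrier in 47 of them, leaves it about the same in 35 and raises it in 18; this step is among the 18 with the higher barrier; in SMD acetonitrile raises this step's barrier.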